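`O=c1o[cH:4][cH:2][cH:8][c:9]1C(F)(F)F.[CH:5]#[CH:1]>>O=C1O[C@H:4]2[CH:2]=[CH:8][C@:9]1(C(F)(F)F)[CH:5]=[CH:1]2`

`O=c1o[cH:4][cH:2][cH:8][c:9]1C(F)(F)F.CO[C:5]#[CH:1]>>CO[C:5]1=[CH:1][C@H:4]2OC(=O)[C@:9]1(C(F)(F)F)[CH:8]=[CH:2]2`

As drawn, from left to right, either reaction is a Diels-Alder reaction of a 2-pyrone with an alkyne.

The single change between the two structures lies on C5 of the alkyne: in the hydrogen member C5 carries a hydrogen atom, and in the methoxy member it carries a methoxy group, bound through its oxygen. The other alkyne carbon, C1, carries a hydrogen atom in each. The alkyne of the hydrogen member is ethyne, that of the methoxy member methoxyethyne. Their partner is one and the same pyrone, a six-membered ring of five carbons and one oxygen, with a carbonyl group beside the ring oxygen and a trifluoromethyl group on the neighbouring ring carbon. In labels, that carbon is C9, and the diene runs C9, C8, C2, C4, with C4 bonded to the ring oxygen. In each member two bonds form, C9-C5 and C4-C1, and no bond breaks as drawn. C5-C1 goes from a triple to a double bond; C9-C8 and C2-C4 each drop to a single bond; C8-C2 rises to a double bond. The changed group sits directly on an atom that gains a bond: C5, which becomes bonded to C9, the carbon bearing the trifluoromethyl group. Each product is a bridged bicyclic lactone, in which C4 and C9 are bridgeheads linked by C8-C2, by C5-C1 and by the ester unit of ring oxygen and carbonyl carbon. In the product of the methoxy member, the methoxy group stands on C5 of the double bond to C1.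

Electronic energy and the gas phase hold for every barrier here; the energies at both levels rest on the geometries optimised at B3LYP-D3(BJ)/def2-SVP; the two barriers have one kind of zero: the separated molecules; no lower barrier is named where the two lie within 1.0 kcal/mol.

The hydrogen member's barrier stands at 22.0 kcal/mol and the methoxy member's at 21.2 kcal/mol at M06-2X/def2-TZVP: 0.8 kcal/mol apart, and so too close to call.

At ωB97M-V/def2-TZVP the calculation gives 22.2 kcal/mol for the hydrogen member and 20.7 kcal/mol for the methoxy member; the gap is 1.5 kcal/mol, and the lower barrier is the methoxy member's.

The hydrogen member's barrier moves by +0.2 kcal/mol from M06-2X/def2-TZVP to ωB97M-V/def2-TZVP, the methoxy member's by -0.5 kcal/mol; with its sign, as the methoxy member's barrier less the hydrogen member's, the gap reads -0.8 kcal/mol and then -1.5 kcal/mol: a move of 0.7 kcal/mol.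

Among 533 counted pairs that 315 reactions of the class form, a single barrier moves by a median of 0.5 kcal/mol, the gap of a pair by a median of 0.3 kcal/mol, signs left aside; eight of ten gaps keep within 0.6 kcal/mol; the order that is called at M06-2X/def2-TZVP, in 319 pairs, stands at ωB97M-V/def2-TZVP in 273, is turned round in none and is too close to call in 46; the count holds this pair too.

Turning to a further pair of the class, the gap at ωB97M-V/def2-TZVP is estimated as the gap at M06-2X/def2-TZVP, plus or minus 0.6 kcal/mol in eight cases of ten; against a gap's 0.3 kcal/mol, a barrier's own median move is 0.5 kcal/mol: more, but not twice as much; none of these numbers says how accurate either level is.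

This pair's own move of the gap, 0.7 kcal/mol, lies beyond the 0.6 kcal/mol of eight in ten; the order of the two is too close to call at M06-2X/def2-TZVP and called at ωB97M-V/def2-TZVP, with the methoxy member the lower.

How often such an estimate holds was counted on some computed cases of the class; for further cases it may hold less often.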